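`FC(F)(F)O[CH2:6][C:1]([CH:9]=[N+:5]=[N-:4])=[O:2]>>[N:4]#[N:5].FC(F)(F)O[CH2:6][CH:9]=[C:1]=[O:2]`

`O=[C:1]([CH:9]=[N+:5]=[N-:4])[CH2:6]C1OCCO1>>[N:4]#[N:5].O=[C:1]=[CH:9][CH2:6]C1OCCO1`

The two reactions drawn here belong to one class: read from left to right, each is a Wolff rearrangement.

The trifluoromethoxy member and the 1,3-dioxolan-2-yl member share one reacting core: a diazo ketone. C1 is a carbonyl carbon, double-bonded to O2, and it has two carbon neighbours. One is the diazo carbon C9, which holds one hydrogen and the N5-N4 unit; the other is the methylene carbon C6. In the same step, C6-C9 forms, C6-C1 breaks and C9-N5 breaks. C6 thereby ends up on C9 and is no longer attached to C1, C1-C9 rises to a double bond, and N5-N4 rises to a triple bond. The one group that is changed stands on C6. In the trifluoromethoxy member, C6 bears a trifluoromethoxy group, joined through its oxygen. In the 1,3-dioxolan-2-yl member, C6 bears a 1,3-dioxolan-2-yl group, joined through the ring carbon between the two ring oxygens. That ring has five atoms, three carbons and two oxygens. C6 gains one bond and loses one, so the changed group sits directly on a reacting atom. Each reaction gives dinitrogen, made of N5 and N4, and a ketene in which C1 is double-bonded to both O2 and C9.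

Every barrier below is computed at B3LYP-D3(BJ)/def2-SVP in the gas phase; a gap is called only where it is larger than 1.0 kcal/mol; no structure is optimised anew for the other kind of energy: geometries and harmonic frequencies are those of B3LYP-D3(BJ)/def2-SVP; the two barriers have the same kind of zero: the reactant at its lowest located minimum; a zero-point-corrected energy holds the electronic energy and the zero-point energy of the harmonic vibrations.

The trifluoromethoxy member's barrier stands at 49.0 kcal/mol and the 1,3-dioxolan-2-yl member's at 44.4 kcal/mol in electronic energy; the gap is 4.6 kcal/mol, and the lower barrier is the 1,3-dioxolan-2-yl member's.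

In the zero-point-corrected energy the barrier is 45.4 kcal/mol for the trifluoromethoxy member and 40.4 kcal/mol for the 1,3-dioxolan-2-yl member; the gap is 5.0 kcal/mol, and the lower barrier is the 1,3-dioxolan-2-yl member's.

The change from electronic energy to the zero-point-corrected energy moves the trifluoromethoxy member's barrier by -3.6 kcal/mol and the 1,3-dioxolan-2-yl member's by -4.0 kcal/mol: the gap (the 1,3-dioxolan-2-yl member's barrier less the trifluoromethoxy member's) goes from -4.6 kcal/mol to -5.0 kcal/mol and so moves by 0.4 kcal/mol.

Over 135 counted pairs, made of 108 reactions of this class, the sizes of the moves have these medians: 3.7 kcal/mol for a barrier, 0.2 kcal/mol for a gap; for eight of ten gaps the move is 0.4 kcal/mol or less; the order that is called in electronic energy, in 64 pairs, stands in the zero-point-corrected energy in 54, is turned round in none and is too close to call in 10; this pair is one of those counted.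

With a further pair of the class in view, the gap in the zero-point-corrected energy is estimated as the gap in electronic energy, plus or minus 0.4 kcal/mol in eight cases of ten; against a gap's 0.2 kcal/mol, a barrier's own median move is 3.7 kcal/mol: twice as much or more; these numbers are on the change of the kind of energy alone, not on how true the harmonic treatment is.

With 0.4 kcal/mol, the move of this pair's gap lies within the allowance of 0.4 kcal/mol; the order of the two holds, with the 1,3-dioxolan-2-yl member the lower in electronic energy as in the zero-point-corrected energy.

How often such an estimate holds was counted on some computed cases of the class; for further cases it may hold less often.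

Outside that comparison, on the same geometries, the more reliable ωB97M-V/def2-TZVP gives electronic barriers of 40.5 kcal/mol for the trifluoromethoxy member and 32.4 kcal/mol for the 1,3-dioxolan-2-yl member.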